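Here is the step as drawn, and I want you to read it slowly: `FC(F)(F)[C:1]([CH:8]=[CH2:2])=[CH2:5].c1cc(C[CH:4]=[O:6])ccn1>>FC(F)(F)[C:1]1=[CH:8][CH2:2][O:6][C@H:4](Cc2ccncc2)[CH2:5]1`. Start with the diene. The trifluoromethyl group sits on C1, an inner carbon, and C1 carries the methylene end C5 directly. The other methylene end, C2, is attached to C8, which bears one hydrogen. What about the second molecule? Its aldehyde carbon C4 carries one hydrogen, the oxygen O6 and a methylene group, and that methylene links it to the pyridine ring at the position across from the nitrogen.

Now, what has to change? C5-C4 forms, C2-O6 forms, and a six-membered ring closes. C1-C8 rises to a double bond, C5-C1 drops to a single bond, C8-C2 drops to a single bond, and C4-O6 drops to a single bond. The step drawn here, read from left to right, is a hetero-Diels-Alder reaction of a diene with a heterodienophile.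

So how high is the barrier? And when you quote it, what exactly are you quoting? Three questions are open: which number belongs to this saddle point, from what starting point it is counted, and how it moves with the level. You need the convention in place before any number: the level is ωB97M-V/def2-TZVP//B3LYP-D3(BJ)/def2-SVP in the gas phase, the energies are given in electronic energy and a barrier is counted from the separated molecules, unless something else is named. For the saddle point, the calculation gives a barrier of 24.1 kcal/mol above the separated molecules, in electronic energy at ωB97M-V/def2-TZVP//B3LYP-D3(BJ)/def2-SVP in the gas phase.

Is that the only possible start of the count? Look at the reactant end of the path, where the two partners have come together as a complex. The same saddle point carries a barrier of 28.3 kcal/mol above the complex of the two partners, in electronic energy at ωB97M-V/def2-TZVP//B3LYP-D3(BJ)/def2-SVP in the gas phase. Now step back to the level that produced the geometries, and compare the two zeros there. In the calculation, counted from the complex of the two partners the barrier in electronic energy at B3LYP-D3(BJ)/def2-SVP in the gas phase is 5.9 kcal/mol higher than counted from the separated molecules. Keep basis-set superposition in mind: with a double-zeta basis, partners that sit close use each other's basis functions, so the complex and the saddle point both come out a few kcal/mol too low relative to the separated molecules.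

Next, let us change the level alone. What does each one give? Keeping the structures of the saddle point and of the minima on both sides as B3LYP-D3(BJ)/def2-SVP gave them, the barrier in electronic energy above the separated molecules in the gas phase is 17.4 kcal/mol at B3LYP-D3(BJ)/def2-SVP, 16.7 kcal/mol at B3LYP-D3(BJ)/6-31G(d), 23.2 kcal/mol at M06-2X/6-311+G(d,p), 15.4 kcal/mol at PBE0-D3(BJ)/def2-SVP and 24.1 kcal/mol at ωB97M-V/def2-TZVP. Take the shifts one at a time, each against the level of the geometries. To begin with, in electronic energy in the gas phase, the change from B3LYP-D3(BJ)/def2-SVP to B3LYP-D3(BJ)/6-31G(d)//B3LYP-D3(BJ)/def2-SVP moves the barrier, counted from the separated molecules, by 0.7 kcal/mol: the two values count as about the same. Next, in electronic energy in the gas phase, the change from B3LYP-D3(BJ)/def2-SVP to M06-2X/6-311+G(d,p)//B3LYP-D3(BJ)/def2-SVP raises the barrier, counted from the separated molecules, by 5.8 kcal/mol. Finally, in electronic energy in the gas phase, the change from B3LYP-D3(BJ)/def2-SVP to PBE0-D3(BJ)/def2-SVP//B3LYP-D3(BJ)/def2-SVP lowers the barrier, counted from the separated molecules, by 2.0 kcal/mol.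

And where does the step lead? The step has a reaction energy of -26.0 kcal/mol between the minima at the two ends of the path, in electronic energy at ωB97M-V/def2-TZVP//B3LYP-D3(BJ)/def2-SVP in the gas phase. The path shows a reaction energy of -24.6 kcal/mol between the minima at the two ends of the path, in electronic energy at B3LYP-D3(BJ)/def2-SVP in the gas phase.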